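Read the drawing first: `[CH2:9]=[N+:4]=[N-:1].COc1ccc(N=[C:2]=[S:6])cc1>>COc1ccc(/N=[C:2]2/[CH2:9][N:4]=[N:1][S:6]2)cc1`. C9 carries two hydrogens and, besides those, only its bond to N4. N4 bears the positive formal charge, and N1, at the end of the chain, bears the negative one. In the other molecule, C2 stands between S6 and a nitrogen, and that nitrogen carries a benzene ring with a methoxy group para to it. In the product C9 is bonded to C2 and N1 to S6, so C9-C2 forms, N1-S6 forms, and a ring of five atoms closes: C2, C9, N4, N1 and S6. C2-S6 drops to a single bond, and C9-N4 drops to a single bond.

As drawn, from left to right, this step is a 1,3-dipolar cycloaddition of a diazo compound to an isothiocyanate.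

What has to be known next? How high is the saddle point between these two molecules, how much energy lies between the two sides, and does either number belong to the step or to the level that delivers it? At the saddle point the reacting atoms form a ring of five atoms. That structure and the minima on both sides were optimised at B3LYP-D3(BJ)/def2-SVP, and every other level named here is a single point on those structures. The level is B3LYP-D3(BJ)/def2-SVP in the gas phase, the energies are given in electronic energy and a barrier is counted from the separated molecules, unless something else is named. The saddle point stands at a 13.8 kcal/mol barrier in electronic energy above the separated molecules at B3LYP-D3(BJ)/def2-SVP in the gas phase. Between reactants and product the calculation finds a reaction energy of -11.1 kcal/mol in electronic energy between the separate, relaxed molecules of the two sides at B3LYP-D3(BJ)/def2-SVP in the gas phase.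

A sceptic now holds the structures fixed and asks the same two questions of each other level in turn. What does PBE0-D3(BJ)/def2-SVP say, with the same basis set as the geometry's own level? The saddle point there stands at a 12.4 kcal/mol barrier in electronic energy above the separated molecules at PBE0-D3(BJ)/def2-SVP//B3LYP-D3(BJ)/def2-SVP in the gas phase. Set against B3LYP-D3(BJ)/def2-SVP, PBE0-D3(BJ)/def2-SVP//B3LYP-D3(BJ)/def2-SVP lowers the barrier, counted from the separated molecules, by 1.4 kcal/mol; both barriers are in electronic energy in the gas phase. For the two sides this step has a reaction energy of -16.7 kcal/mol in electronic energy between the separate, relaxed molecules of the two sides at PBE0-D3(BJ)/def2-SVP//B3LYP-D3(BJ)/def2-SVP in the gas phase.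

And what of M06-2X/6-31G(d), whose name differs in both of its halves? Here the step carries a 12.7 kcal/mol barrier in electronic energy above the separated molecules at M06-2X/6-31G(d)//B3LYP-D3(BJ)/def2-SVP in the gas phase. Set against B3LYP-D3(BJ)/def2-SVP, M06-2X/6-31G(d)//B3LYP-D3(BJ)/def2-SVP lowers the barrier, counted from the separated molecules, by 1.1 kcal/mol; both barriers are in electronic energy in the gas phase. Across the step stands a reaction energy of -17.4 kcal/mol in electronic energy between the separate, relaxed molecules of the two sides at M06-2X/6-31G(d)//B3LYP-D3(BJ)/def2-SVP in the gas phase.

One level remains to be questioned, ωB97X-D/6-311+G(d,p), with the long basis set name of the four. The saddle point now comes out with a 15.9 kcal/mol barrier in electronic energy above the separated molecules at ωB97X-D/6-311+G(d,p)//B3LYP-D3(BJ)/def2-SVP in the gas phase. Set against B3LYP-D3(BJ)/def2-SVP, ωB97X-D/6-311+G(d,p)//B3LYP-D3(BJ)/def2-SVP raises the barrier, counted from the separated molecules, by 2.1 kcal/mol; both barriers are in electronic energy in the gas phase. For reactants and product the last entry is a reaction energy of -13.7 kcal/mol in electronic energy between the separate, relaxed molecules of the two sides at ωB97X-D/6-311+G(d,p)//B3LYP-D3(BJ)/def2-SVP in the gas phase.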